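`O=[S@:4]1[CH2:3][CH:1]=[CH:8][C@H:5](Cc2ccccc2)[O:2]1`

Take the ring on the left and walk around it with me. You start at S4, which carries an oxygen outside the ring and is bonded to O2 on one side and to the methylene carbon C3 on the other. From C3 you step to C1, then across the double bond C1-C8 to C8, then to C5, and from C5 back to O2. Count the atoms and you have a ring of six. C5 is the one substituted ring carbon: it bears a benzyl group and a hydrogen, and its neighbours are the ring oxygen O2 and the double-bond carbon C8. C3 bears two hydrogens, and its neighbours are the sulfur S4 and the double-bond carbon C1.

Now write the step down: `O=[S@:4]1[CH2:3][CH:1]=[CH:8][C@H:5](Cc2ccccc2)[O:2]1>>O=[S:4]=[O:2].c1ccc(C/[CH:5]=[CH:8]/[CH:1]=[CH2:3])cc1`. The step drawn here, read from left to right, is a retro-hetero-Diels-Alder loss of sulfur dioxide from a sultine to a diene.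

Compare the two sides and you can name the bonds yourself. Two bonds break, C3-S4 and C5-O2. C1-C8 drops to a single bond. C3-C1 and C8-C5 each rise to a double bond. O2-S4 rises to a double bond as well. S4 leaves with O2 and the oxygen outside the ring as sulfur dioxide, and the benzyl group stays on C5.

Everything past the drawing comes from the calculation. Throughout, energies are given in electronic energy at B3LYP-D3(BJ)/def2-SVP in the gas phase, unless something else is named, and a barrier is counted from the minimum at the reactant end of the path. Likewise, bond orders are Wiberg bond orders in the IAO basis and charges are IAO charges.

Now watch the two breaking bonds, C3-S4 and C5-O2, as you go along the path from the reactant end. At 25% of the stretch of the path in which the bonds change the electronic energy at B3LYP-D3(BJ)/def2-SVP in the gas phase is 14.4 kcal/mol above the minimum at the reactant end of the path, with C3-S4 at 2.13 Å (bond order 0.63), C5-O2 at 1.74 Å (0.66).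

Where does the transition state lie? The transition state comes at 42% of the stretch of the path in which the bonds change. How high is it? The calculation gives a barrier of 18.7 kcal/mol in electronic energy above the minimum at the reactant end of the path at B3LYP-D3(BJ)/def2-SVP in the gas phase. Right beside that stands a barrier of 24.1 kcal/mol in electronic energy above the minimum at the reactant end of the path at ωB97M-V/def2-TZVP//B3LYP-D3(BJ)/def2-SVP in the gas phase. How far have the two breaking bonds come at the transition state? The two breaking bonds have made 55% of their change in bond order at the transition state, on average: by that measure (under 40% early, over 60% late) it is central; where it lies on the way, in per cent of the stretch, is another measure. The path has a single stage.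

Past the saddle point, look again at C3-S4 and C5-O2. At 97% of the stretch of the path in which the bonds change the electronic energy at B3LYP-D3(BJ)/def2-SVP in the gas phase is 11.0 kcal/mol above the minimum at the reactant end of the path, with C3-S4 at 2.79 Å (bond order 0.11), C5-O2 at 2.60 Å (0.05). At 97% of that stretch the path is not yet at its end: the energy there lies 2.9 kcal/mol above the minimum at the product end of the path. The step has a reaction energy of 8.1 kcal/mol in electronic energy between the minima at the two ends of the path at B3LYP-D3(BJ)/def2-SVP in the gas phase.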